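Which bonds have to be made and broken in `COC(C[C:8](C)([CH3:3])[S@@:5](C)=[O:2])OC>>COC(C[C:8](C)=[CH2:3])OC.C[S:5][OH:2]`? As drawn, from left to right, this step is a sulfoxide syn elimination. The bond H3-O2 has to be made, and the bonds H3-C3 and C8-S5 have to be broken. H3 passes from C3 to O2, and the new bond joins the sulfoxide oxygen to a hydrogen of a methyl group on C8. In the reactant `COC(C[C:8](C)([CH3:3])[S@@:5](C)=[O:2])OC`, S5 carries a methyl group, O2 and C8, with O2 drawn double-bonded to S5, and the sulfur is drawn with a defined configuration. C8 carries S5, the methyl carbon C3, a second methyl group and a methylene group, and that methylene group leads to a carbon bearing two methoxy groups. On the product side stand two separate molecules. The first, `[CH2:3]=[C:8](C)CC(OC)OC`, is an alkene: C3-C8 rises to a double bond, C3 is a terminal methylene group, and the other substituents on C8 are a methyl group and the methylene group leading to the dimethoxy carbon. The second, `C[S:5][OH:2]`, is methanesulfenic acid: S5 carries a methyl group and O2, O2 carries the former H3, and the sulfur-oxygen bond is drawn single. One set of geometries, optimised at B3LYP-D3(BJ)/def2-SVP, serves both levels; electronic energies in the gas phase are used throughout; by reaction energy is meant the difference between the separate, relaxed molecules of the two sides. The reaction energy of this step is 15.6 kcal/mol at M06-2X/def2-TZVP, 17.3 kcal/mol at ωB97M-V/def2-TZVP: a shift of +1.7 kcal/mol. In this class, with 121 steps counted, the median shift is +1.9 kcal/mol and eight of ten fall between +1.5 kcal/mol and +2.4 kcal/mol; this step is among those counted and lies inside that span. For a further step of this class, the estimate of the reaction energy at ωB97M-V/def2-TZVP is the value at M06-2X/def2-TZVP plus 1.9 kcal/mol; 0.5 kcal/mol is the margin, as far as that span reaches from the median; that margin is on the change of level alone. For this step the rule yields 15.6 kcal/mol plus 1.9 kcal/mol, that is 17.5 kcal/mol; the calculation at ωB97M-V/def2-TZVP has 17.3 kcal/mol; the two values lie 0.2 kcal/mol apart, inside the margin; if the 1.9 kcal/mol is left out, the gap comes to 1.7 kcal/mol.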